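Look at what sits on the reacting atoms. In `[CH:7]#[N+:6][CH2-:5]`, C5 is a methylene end bound to N6, and C7 is the other end of the dipole, carrying one hydrogen. In `[CH:3]#[C:4]C[Si](C)(C)C`, C3 is the terminal alkyne carbon with its hydrogen, while C4 bears a methylene group, and that methylene carries the trimethylsilyl group. Now write the step out: `[CH:7]#[N+:6][CH2-:5].C[Si](C)(C)C[C:4]#[CH:3]>>C[Si](C)(C)C[C:4]1=[CH:3][CH:7]=[N:6][CH2:5]1`. As drawn, from left to right, this step is a 1,3-dipolar cycloaddition of a nitrile ylide to an alkyne. Which bonds must form? C7-C3 forms, and C5-C4 forms. The product, `C[Si](C)(C)CC1=CC=NC1`, holds a five-membered ring with one methylene in it.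

How high should the barrier be? The forecaster reasoned that a nitrile ylide needed little distortion to reach the cycloaddition geometry. It concluded that the barrier with this simple alkyne would be low. And what should the step release? The forecaster thought that the free dipole was strongly destabilized. It expected the trade of an alkyne pi bond and the ylide bonding for two new carbon-carbon bonds to make the step very strongly exothermic.

So which number do you quote for the barrier? Here the level is ωB97M-V/def2-TZVP//B3LYP-D3(BJ)/def2-SVP in the gas phase, energies are told in electronic energy and a barrier is measured from the separated molecules, save where something else is named. The calculation arrives at a barrier of 10.7 kcal/mol at ωB97M-V/def2-TZVP//B3LYP-D3(BJ)/def2-SVP in the gas phase, in electronic energy, above the separated molecules. On the height of the saddle point, the blind forecast of 8.0 kcal/mol for the barrier in electronic energy above the separated molecules at ωB97M-V/def2-TZVP//B3LYP-D3(BJ)/def2-SVP in the gas phase lies 2.7 kcal/mol under the calculated value.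

What happens if you keep the structures and swap the method? With the saddle point and the minima on both sides kept as optimised at B3LYP-D3(BJ)/def2-SVP, the barrier in electronic energy above the separated molecules in the gas phase comes to 8.2 kcal/mol at B3LYP-D3(BJ)/def2-SVP, 7.4 kcal/mol at PBE0-D3(BJ)/def2-SVP, 10.5 kcal/mol at ωB97X-D/def2-SVP, 12.0 kcal/mol at ωB97X-D/def2-TZVP and 10.7 kcal/mol at ωB97M-V/def2-TZVP. Now measure each one against the level that produced the geometries. In electronic energy in the gas phase, the change from B3LYP-D3(BJ)/def2-SVP to PBE0-D3(BJ)/def2-SVP//B3LYP-D3(BJ)/def2-SVP moves the barrier, counted from the separated molecules, by 0.8 kcal/mol: the two values count as about the same. Next, in electronic energy in the gas phase, the change from B3LYP-D3(BJ)/def2-SVP to ωB97X-D/def2-SVP//B3LYP-D3(BJ)/def2-SVP raises the barrier, counted from the separated molecules, by 2.3 kcal/mol. Then, in electronic energy in the gas phase, the change from B3LYP-D3(BJ)/def2-SVP to ωB97X-D/def2-TZVP//B3LYP-D3(BJ)/def2-SVP raises the barrier, counted from the separated molecules, by 3.8 kcal/mol.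

Where does the step lead? The path ends in a -90.9 kcal/mol reaction energy at ωB97M-V/def2-TZVP//B3LYP-D3(BJ)/def2-SVP in the gas phase, in electronic energy, between the minima at the two ends of the path. Beside it stands a -87.5 kcal/mol reaction energy at B3LYP-D3(BJ)/def2-SVP in the gas phase, in electronic energy, between the minima at the two ends of the path. The step also carries a -94.4 kcal/mol reaction energy at ωB97M-V/def2-TZVP//B3LYP-D3(BJ)/def2-SVP in the gas phase, in electronic energy, between the separate, relaxed molecules of the two sides. The blind forecast of -70.0 kcal/mol for the reaction energy in electronic energy between the separate, relaxed molecules of the two sides at ωB97M-V/def2-TZVP//B3LYP-D3(BJ)/def2-SVP in the gas phase lies 24.4 kcal/mol over the calculated value.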